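From the drawing alone, what can one work out about how these two molecules join, and how near does that come to the calculation?

Let us take it patiently, from what the forecaster could see, and what not. The forecaster could see the structures, the bonds that change, the level and the medium; it could see no number of the calculation. You and I start from the same drawing: `[CH2:6]=[NH+:9][CH2-:5].Fc1ccc([C:4]#[CH:8])cc1>>Fc1ccc([C:4]2=[CH:8][CH2:6][NH:9][CH2:5]2)cc1`.

As drawn, from left to right, this step is a 1,3-dipolar cycloaddition of an azomethine ylide to an alkyne.

Partner A is `[CH2:6]=[NH+:9][CH2-:5]`, which bears C5, C6 and N9, and partner B is `[CH:8]#[C:4]c1ccc(F)cc1`, which bears C4 and C8.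

Read the left side atom by atom. C6 carries two hydrogens and is drawn doubly bonded to N9. N9 carries one hydrogen and the positive formal charge. C5 carries two hydrogens and the negative formal charge, and it is singly bonded to N9. On partner B, C8 is the terminal alkyne carbon with its one hydrogen, and C4 carries the ring with fluorine para to it.

Now the right side. C6-C8 forms and C5-C4 forms, so a ring of five atoms closes: C4, C8, C6, N9 and C5. C6-N9 drops to a single bond. C4 and C8 stay joined by a double bond in the product, and both formal charges are gone.

What would a reader of those structures make of this? The forecaster reasoned that C8 was the open end of the triple bond, with the larger orbital on it. It thought the aryl ring shielded C4. It expected C6-C8 to be the shorter forming bond, with C5-C4 the longer one. The forecaster concluded that two long forming bonds and a hardly bent alkyne would mean an early transition state. The forecaster judged partner A to be among the most reactive dipoles imaginable, with no stabilizing group on it. The forecaster thought the aryl group polarized the alkyne. It expected a very low barrier above the separated molecules.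

Now let the calculation answer, one item at a time, beginning with the energy. The level is ωB97M-V/def2-TZVP//B3LYP-D3(BJ)/def2-SVP in the gas phase, the energies are given in electronic energy and a barrier is counted from the separated molecules, unless something else is named. What kind of path connects the two sides? The path runs in one stage, and the saddle point on it has a single imaginary frequency of 273i cm-1.

How high is that saddle point? The calculation reports a 4.2 kcal/mol barrier in electronic energy above the complex of the two partners at ωB97M-V/def2-TZVP//B3LYP-D3(BJ)/def2-SVP in the gas phase. A second treatment of the energy yields a 3.7 kcal/mol barrier in electronic energy above the separated molecules at B3LYP/6-31G(d)//B3LYP-D3(BJ)/def2-SVP in the gas phase. The remaining figure is a 1.2 kcal/mol barrier in electronic energy above the separated molecules at ωB97M-V/def2-TZVP//B3LYP-D3(BJ)/def2-SVP in the gas phase. The blind forecast of 7.0 kcal/mol for the barrier in electronic energy above the separated molecules at ωB97M-V/def2-TZVP//B3LYP-D3(BJ)/def2-SVP in the gas phase was 5.8 kcal/mol too high. The whole step carries a reaction energy that comes to -87.4 kcal/mol in electronic energy between the separate, relaxed molecules of the two sides at ωB97M-V/def2-TZVP//B3LYP-D3(BJ)/def2-SVP in the gas phase.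

What does it cost to reach that shape? Each partner must be distorted on the way to the saddle point, and that cost comes next. The electronic distortion energy of partner A at B3LYP-D3(BJ)/def2-SVP in the gas phase, 4.0 kcal/mol, and that of partner B, 5.0 kcal/mol, are about the same. Set against that cost stands an electronic interaction energy of -10.2 kcal/mol between the two distorted partners at the transition state at B3LYP-D3(BJ)/def2-SVP in the gas phase.

Next the orbitals. In partner A the calculation places the HOMO of partner A at -4.3 eV at B3LYP-D3(BJ)/def2-SVP and the LUMO of partner A at 0.1 eV at B3LYP-D3(BJ)/def2-SVP. Partner B has the HOMO of partner B at -6.5 eV at B3LYP-D3(BJ)/def2-SVP and the LUMO of partner B at -1.1 eV at B3LYP-D3(BJ)/def2-SVP. The gap from the HOMO of partner A to the LUMO of partner B at B3LYP-D3(BJ)/def2-SVP, 3.2 eV, is smaller than the gap from the HOMO of partner B to the LUMO of partner A at B3LYP-D3(BJ)/def2-SVP, 6.6 eV.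

Now the two bonds that must form, looked at in the transition state itself. The optimised structure has C6-C8 at 2.43 Å at the transition state. The forecast of 2.25 Å for C6-C8 was 0.18 Å too short. The other forming bond comes as C5-C4 at 2.62 Å. The forecast of 2.50 Å for C5-C4 was 0.12 Å too short, which counts as a hit. How does the motion over the saddle point divide between them? C6-C8 makes up 66% of the stretching of the two forming bonds in the imaginary mode, and C5-C4 makes up 34% of the stretching of the two forming bonds in the imaginary mode.

Electrons next, with a convention to settle: by bond order is meant the Wiberg bond order in the IAO basis, by charge the IAO charge, at B3LYP-D3(BJ)/def2-SVP. Partner A has given up 0.16 e of charge at the transition state, and partner B has taken up 0.16 e of charge at the transition state.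

What of the bonds themselves? The forming pair shows a C6-C8 bond order of 0.23 at the transition state and a C5-C4 bond order of 0.16. The three bonds inside the partners stand at a C6-N9 bond order of 1.34, a C8-C4 bond order of 2.61 and an N9-C5 bond order of 1.39. How far has the step come at this point? C6-C8 has made 20% of its change in bond order, and C5-C4 has made 14% of its change in bond order. On average the two forming bonds stand at 17% of their change in bond order. The blind forecast that the transition state would be early holds: the saddle point is early.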